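Look at the groups in `C[CH:4]=[N+:9]=[N-:3].CC(=O)[C:8](C)=[CH2:1]>>CC(=O)[C@@:8]1(C)[C@H:4](C)[N:9]=[N:3][CH2:1]1`. On the diazo side, C4 carries a methyl group and one hydrogen and is bonded to N9, and N3 is the end nitrogen. On the alkene side, C8 carries a methyl group and an acetyl group, and C1 is a bare methylene end.

The step drawn here, read from left to right, is a 1,3-dipolar cycloaddition of a diazo compound to an alkene. C4-C8 forms and N3-C1 forms. C8-C1 drops to a single bond, and C4-N9 drops to a single bond. The new ring holds five atoms: C8, C4, N9, N3 and C1. C8 ends up bonded to four carbons.

The forecaster thought the carbon end of the diazo compound should prefer the unsubstituted end of such an alkene. The forecaster judged the drawn link from C4 to C8 the poorer orientation electronically. Joining C4 to a carbon that becomes quaternary should make matters worse again. The forecaster expected a raised barrier on both counts. The forecaster reasoned that trading two pi bonds for two sigma bonds should be strongly downhill. Lost conjugation between carbonyl and alkene should give part of that back, and the quaternary centre should too.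

Now for the numbers: unless the sentence names something else, read every energy as electronic energy at ωB97M-V/def2-TZVP on geometries from B3LYP-D3(BJ)/def2-SVP in the gas phase and every barrier as measured from the separated molecules. The climb to the saddle point comes out as a barrier of 11.9 kcal/mol at ωB97M-V/def2-TZVP//B3LYP-D3(BJ)/def2-SVP in the gas phase, in electronic energy, above the separated molecules. The blind forecast of 21.0 kcal/mol for the barrier in electronic energy above the separated molecules at ωB97M-V/def2-TZVP//B3LYP-D3(BJ)/def2-SVP in the gas phase turned out 9.1 kcal/mol too high.

Zero-point energy is the next term to bring in, and it leaves a barrier of 13.8 kcal/mol at ωB97M-V/def2-TZVP//B3LYP-D3(BJ)/def2-SVP in the gas phase, in electronic energy with zero-point energy, above the separated molecules. Going from electronic energy to electronic energy with zero-point energy at B3LYP-D3(BJ)/def2-SVP in the gas phase raises the barrier, counted from the separated molecules, by 1.9 kcal/mol.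

The enthalpy of activation is the heat content of the saddle point minus that of the separated molecules, with vibrational, rotational and translational energy counted in. The step then faces a barrier of 12.8 kcal/mol at ωB97M-V/def2-TZVP//B3LYP-D3(BJ)/def2-SVP in the gas phase, in enthalpy, above the separated molecules. Going from electronic energy to enthalpy at B3LYP-D3(BJ)/def2-SVP in the gas phase moves the barrier, counted from the separated molecules, by 0.9 kcal/mol: the two values count as about the same.

Free energy is the next kind, and here the step faces a barrier of 27.1 kcal/mol at ωB97M-V/def2-TZVP//B3LYP-D3(BJ)/def2-SVP in the gas phase, in free energy (harmonic, 1 atm), above the separated molecules. Going from electronic energy to free energy (harmonic, 1 atm) at B3LYP-D3(BJ)/def2-SVP in the gas phase raises the barrier, counted from the separated molecules, by 15.2 kcal/mol. Treating the low modes after Grimme gives a barrier of 27.3 kcal/mol at ωB97M-V/def2-TZVP//B3LYP-D3(BJ)/def2-SVP in the gas phase, in free energy (low modes after Grimme, 1 atm), above the separated molecules. Going from electronic energy to free energy (low modes after Grimme, 1 atm) at B3LYP-D3(BJ)/def2-SVP in the gas phase raises the barrier, counted from the separated molecules, by 15.4 kcal/mol.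

The standard state comes last. Harmonic free energy on the molar scale gives a barrier of 25.3 kcal/mol at ωB97M-V/def2-TZVP//B3LYP-D3(BJ)/def2-SVP in the gas phase, in free energy (harmonic, 1 M), above the separated molecules. Going from electronic energy to free energy (harmonic, 1 M) at B3LYP-D3(BJ)/def2-SVP in the gas phase raises the barrier, counted from the separated molecules, by 13.4 kcal/mol. With the Grimme treatment on the same scale, the calculation arrives at a barrier of 25.4 kcal/mol at ωB97M-V/def2-TZVP//B3LYP-D3(BJ)/def2-SVP in the gas phase, in free energy (low modes after Grimme, 1 M), above the separated molecules. Going from electronic energy to free energy (low modes after Grimme, 1 M) at B3LYP-D3(BJ)/def2-SVP in the gas phase raises the barrier, counted from the separated molecules, by 13.5 kcal/mol.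

Now to where the step leads. The step shows a -23.4 kcal/mol reaction energy at B3LYP-D3(BJ)/def2-SVP in the gas phase, in electronic energy, between the minima at the two ends of the path. The path ends on a -32.3 kcal/mol reaction energy at ωB97M-V/def2-TZVP//B3LYP-D3(BJ)/def2-SVP in the gas phase, in electronic energy, between the minima at the two ends of the path. The full reaction has a -37.2 kcal/mol reaction energy at ωB97M-V/def2-TZVP//B3LYP-D3(BJ)/def2-SVP in the gas phase, in electronic energy, between the separate, relaxed molecules of the two sides. The blind forecast of -36.0 kcal/mol for the reaction energy in electronic energy between the separate, relaxed molecules of the two sides at ωB97M-V/def2-TZVP//B3LYP-D3(BJ)/def2-SVP in the gas phase turned out 1.2 kcal/mol too high, which counts as a hit.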